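`C[C@@H](C1OCCO1)[c:1]1[n:9][s:7][c:4](=O)[o:8]1>>C[C@@H](C1OCCO1)[C:1]#[N+:9][S-:7].O=[C:4]=[O:8]`

`COC(OC)[C@H](C)[c:1]1[n:9][s:7][c:4](=O)[o:8]1>>COC(OC)[C@H](C)[C:1]#[N+:9][S-:7].O=[C:4]=[O:8]`

The pair shown is made of two reactions of a single class: from left to right as drawn, a loss of carbon dioxide from a 1,3,4-oxathiazol-2-one to a nitrile sulfide each time.

The single change between the two structures is one group: a 1,3-dioxolan-2-yl group in the 1,3-dioxolan-2-yl member, whose two oxygen atoms are linked by a two-carbon bridge, and a dimethoxymethyl group in the dimethoxymethyl member, whose two oxygen atoms each bear a methyl group. On the left-hand side of each reaction stands one molecule, built on a ring of C1, N9, S7, C4 and O8, with a carbonyl oxygen on C4. On the right-hand side stand two molecules. One is a nitrile sulfide, with C1 bonded to N9 and N9 bonded to S7, a positive formal charge on N9 and a negative one on S7. The other is carbon dioxide, made of C4, O8 and the carbonyl oxygen. The ring bonds C1-O8 and S7-C4 are gone on the right-hand side, and no pair of atoms unbonded on the left-hand side is bonded there. C1-N9 is drawn as a triple bond on the right-hand side, and C4-O8 rises to a double bond. C1 carries a carbon bearing a methyl group and a hydrogen, and the changed group is bonded to that carbon. On both sides of each reaction, the group stands one carbon away from C1.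

A difference of 1.0 kcal/mol or less is too close to call; above that, the lower reaction energy is the more negative or less positive one; only the kind of energy changes; level and medium stay B3LYP-D3(BJ)/def2-SVP and the gas phase; the structures of reactants and products were optimised once, at B3LYP-D3(BJ)/def2-SVP, and their harmonic frequencies come from that level too; both reaction energies are defined alike: the difference between the separate, relaxed molecules of the two sides, with the left-hand side subtracted; in the free energies the temperature is 298.15 K and each molecule is an ideal gas at 1 atm; one molecule ends as two in both reactions: translation and rotation are gained at the cost of vibration, a gain of entropy that the free energy counts and the electronic energy does not.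

For the reaction energy in electronic energy the calculation returns 13.5 kcal/mol for the 1,3-dioxolan-2-yl member and 15.2 kcal/mol for the dimethoxymethyl member; the two differ by 1.7 kcal/mol, with the 1,3-dioxolan-2-yl member the lower.

The 1,3-dioxolan-2-yl member's reaction energy in free energy amounts to 0.0 kcal/mol, the dimethoxymethyl member's to 1.2 kcal/mol; the difference comes to 1.2 kcal/mol, and the lower value belongs to the 1,3-dioxolan-2-yl member.

Run the dimethoxymethyl member's reaction forwards and the 1,3-dioxolan-2-yl member's backwards, on paper: the energy of that exchange is the dimethoxymethyl member's reaction energy less the 1,3-dioxolan-2-yl member's.

The 1,3-dioxolan-2-yl member's reaction energy shifts by -13.5 kcal/mol between electronic energy and free energy; the dimethoxymethyl member's shifts by -14.0 kcal/mol; the difference reads +1.7 kcal/mol in electronic energy and +1.2 kcal/mol in free energy and so changes by 0.5 kcal/mol.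

From 157 reactions of this class 189 pairs were formed and counted: one reaction energy shifts by 14.0 kcal/mol and a pair's difference by 0.2 kcal/mol (median sizes); in eight pairs out of ten the difference changes by 0.5 kcal/mol at most; a lower member can be named in electronic energy in 50 pairs: in free energy the same member is lower in 43, the other in none, and the call is too close in 7; this pair is part of that count.

For a pair of the class that was not counted, carry the difference in electronic energy over unchanged; eight times out of ten the difference in free energy lies within 0.5 kcal/mol of that; the lower member stays the lower in 43 of 50 pairs that can be ranked; one reaction energy alone shifts by 14.0 kcal/mol in the median, at least double the 0.2 kcal/mol of a difference; agreement between the two settings is counted; the accuracy of the harmonic treatment is a separate matter.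

Carried over unchanged, this pair's difference would be off by 0.5 kcal/mol, within the 0.5 kcal/mol allowed; the 1,3-dioxolan-2-yl member stays the lower member, in electronic energy and in free energy.

How often such an estimate holds was counted on some computed cases of the class; for further cases it may hold less often.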